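Student: How close can somebody come to the transition state of this hydration with a carbon shift when only the drawings are at hand?

Let us start with what the forecaster could see. It had the two reactants, the product, the bonds that change, and the method that was going to be used. It had no energy, no length and no bond order. The whole step is `C[CH:1]([CH:2]=[O:9])[C:7](N)=O.[OH2:8]>>C[CH:1]([OH:8])[CH:2]([OH:9])[C:7](N)=O`. For the names, partner A is `C[CH:1]([CH:2]=[O:9])[C:7](N)=O`, which bears C1, C2, C7 and O9, and partner B is `[OH2:8]`, which bears H8 and O8. Read from the drawings, the amide carbon C7 leaves C1 and is joined to the aldehyde carbon C2. The oxygen O8 goes to C1, and H8 goes from O8 to the aldehyde oxygen O9. The reacting atoms at the transition state form a ring of six atoms.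

Now the reasoning. The forecaster reasoned that one lone water molecule would have to be split with no second molecule to pass the proton along. It thought that such an unassisted proton transfer to a carbonyl oxygen would be costly already. The forecaster argued that a carbon migration in the same step would make the reorganisation of the electrons more demanding still. The amide carbon was expected to bridge reluctantly, and the methyl group on C1 was expected to give little support to C1 as it lost the migrating group. A very high barrier was therefore expected. For the geometry, the forecaster pictured O8 only partly attached to C1. The proton was expected to be further on its way to O9, since the forecaster thought that a proton in a tight ring would move ahead of the heavy atoms. The forecaster judged that bond making and bond breaking would both be under way, and it concluded that the saddle point would lie centrally between the two ends.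

Then the calculation, beginning with the geometry. The oxygen of partner B is found with a C1-O8 distance of 2.31 Å at the transition state, against a C1-O8 distance of 1.43 Å at the product end of the path. The blind forecast of 2.05 Å for C1-O8 at the transition state was 0.26 Å too short. The proton comes next: the optimised saddle point has an O9-H8 distance of 1.67 Å and an O8-H8 distance of 1.01 Å. On that contact to O9, the forecast of 1.25 Å for O9-H8 was 0.42 Å too short. The migrating carbon stands between its two neighbours with a C1-C7 distance of 2.30 Å and a C2-C7 distance of 1.77 Å.

For the height of the step a convention is needed: energies are given in electronic energy at ωB97M-V/def2-TZVP//B3LYP-D3(BJ)/def2-SVP in the gas phase, unless something else is named, and a barrier is counted from the separated molecules. On the geometry's own method the saddle point lies at a 48.2 kcal/mol barrier in electronic energy above the separated molecules at B3LYP-D3(BJ)/def2-SVP in the gas phase. Splitting that figure between the molecules, the 67.8 kcal/mol of electronic energy to distort partner A, the 1.0 kcal/mol of electronic energy to distort partner B and the electronic interaction energy of -20.6 kcal/mol between them add up to the barrier of 48.2 kcal/mol in electronic energy above the separated molecules at B3LYP-D3(BJ)/def2-SVP in the gas phase. A second functional yields a 55.7 kcal/mol barrier in electronic energy above the separated molecules at M06-2X/def2-TZVP//B3LYP-D3(BJ)/def2-SVP in the gas phase. The reference method arrives at a 55.2 kcal/mol barrier in electronic energy above the separated molecules at ωB97M-V/def2-TZVP//B3LYP-D3(BJ)/def2-SVP in the gas phase. The blind forecast of 58.0 kcal/mol for the barrier in electronic energy above the separated molecules at ωB97M-V/def2-TZVP//B3LYP-D3(BJ)/def2-SVP in the gas phase was 2.8 kcal/mol too high.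

What remains is how far each bond has come, and here the charges are IAO charges and the bond orders are of Wiberg's kind, in the IAO basis, at B3LYP-D3(BJ)/def2-SVP. For the carbon shift, C1-C7 has made 83% of its change in bond order at the transition state, and C2-C7 has made 61% of its change in bond order. For the bonds of partner B, C1-O8 has made 20% of its change in bond order, O9-H8 has made 18% of its change in bond order and O8-H8 has made 18% of its change in bond order. The guess that the proton would move ahead of the heavy atoms does not hold: its transfer is about level with C1-O8 and well behind the carbon shift. Over the whole set, the several forming and breaking bonds have made 40% of their change in bond order on average. As to the place of the saddle point on the path, the blind forecast that the transition state would be central does not hold: the saddle point is early.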